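Two new bonds have to be made in `CO[C:8]1=[CH:4][CH:3]=[CH:1]C1.c1coc(C[CH:6]=[O:5])n1>>CO[C@:8]12C[C@H:1]([CH:3]=[CH:4]1)[C@@H:6](Cc1ncco1)[O:5]2`: C1-C6 closes between the ring carbon C1 and the aldehyde carbon C6, and C8-O5 closes between the ring carbon C8, which carries the methoxy group, and the aldehyde oxygen O5. C6-O5 drops to a single bond. Inside the five-membered ring, C1-C3 and C4-C8 each drop to a single bond, and C3-C4 rises to a double bond. The step drawn here, read from left to right, is a hetero-Diels-Alder reaction of a diene with a heterodienophile. At the transition state the reacting atoms form a ring of six atoms, and the arrangement is exo.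

Before anyone quotes a height for this saddle point, what has to be known? Which kind of energy is meant, counted from where, by which method, and in which medium? Unless something else is named, barriers are counted from the separated molecules and given in electronic energy, in the gas phase, at ωB97M-V/def2-TZVP//B3LYP-D3(BJ)/def2-SVP. The calculation gives a barrier of 13.0 kcal/mol at ωB97M-V/def2-TZVP//B3LYP-D3(BJ)/def2-SVP in the gas phase, in electronic energy, above the separated molecules.

Is a bare electronic energy enough? What becomes of the figure once the vibrations at their zero point enter? Counting them yields a barrier of 15.4 kcal/mol at ωB97M-V/def2-TZVP//B3LYP-D3(BJ)/def2-SVP in the gas phase, in electronic energy with zero-point energy, above the separated molecules. And what of the thermal terms? The same saddle point then has a barrier of 14.6 kcal/mol at ωB97M-V/def2-TZVP//B3LYP-D3(BJ)/def2-SVP in the gas phase, in enthalpy, above the separated molecules. What if every vibration is kept harmonic and free energy is taken? The step then shows a barrier of 29.3 kcal/mol at ωB97M-V/def2-TZVP//B3LYP-D3(BJ)/def2-SVP in the gas phase, in free energy (harmonic, 1 atm), above the separated molecules.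

How much rests on the softest vibrations? The treatment of low modes after Grimme places the entropy of each vibration between that of a harmonic oscillator and that of a free rotor, closer to the rotor the softer the vibration, while zero-point energy and enthalpy stay harmonic. Treated that way, the step has a barrier of 29.9 kcal/mol at ωB97M-V/def2-TZVP//B3LYP-D3(BJ)/def2-SVP in the gas phase, in free energy (low modes after Grimme, 1 atm), above the separated molecules. Does the standard state matter too? The harmonic treatment now yields a barrier of 27.4 kcal/mol at ωB97M-V/def2-TZVP//B3LYP-D3(BJ)/def2-SVP in the gas phase, in free energy (harmonic, 1 M), above the separated molecules. The treatment of low modes yields a barrier of 28.0 kcal/mol at ωB97M-V/def2-TZVP//B3LYP-D3(BJ)/def2-SVP in the gas phase, in free energy (low modes after Grimme, 1 M), above the separated molecules.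

So far one method has spoken. Do other methods say the same on identical geometries? With the saddle point and the minima on both sides kept as optimised at B3LYP-D3(BJ)/def2-SVP, the barrier in electronic energy above the separated molecules in the gas phase comes to 8.0 kcal/mol at B3LYP-D3(BJ)/def2-SVP, 10.3 kcal/mol at M06-2X/6-31G(d), 9.6 kcal/mol at PBE0-D3(BJ)/def2-TZVP, 10.5 kcal/mol at ωB97X-D/def2-SVP and 13.0 kcal/mol at ωB97M-V/def2-TZVP. What does each change against the method that produced those geometries? Taken one at a time, going from B3LYP-D3(BJ)/def2-SVP to M06-2X/6-31G(d)//B3LYP-D3(BJ)/def2-SVP, in electronic energy in the gas phase, raises the barrier, counted from the separated molecules, by 2.3 kcal/mol. Next, going from B3LYP-D3(BJ)/def2-SVP to PBE0-D3(BJ)/def2-TZVP//B3LYP-D3(BJ)/def2-SVP, in electronic energy in the gas phase, raises the barrier, counted from the separated molecules, by 1.6 kcal/mol. Likewise, going from B3LYP-D3(BJ)/def2-SVP to ωB97X-D/def2-SVP//B3LYP-D3(BJ)/def2-SVP, in electronic energy in the gas phase, raises the barrier, counted from the separated molecules, by 2.5 kcal/mol.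

Does a surrounding medium move the count as well? The calculation tries two continuum models for each of two solvents. The barrier, counted from the separated molecules, rises by 1.1 kcal/mol on the way from the gas phase into a conductor-like polarizable continuum model of toluene, at B3LYP-D3(BJ)/def2-SVP, in electronic energy. Likewise, the barrier, counted from the separated molecules, rises by 2.1 kcal/mol on the way from the gas phase into the SMD (solvation model based on density) continuum model of toluene, at B3LYP-D3(BJ)/def2-SVP, in electronic energy. Next, the barrier, counted from the separated molecules, rises by 2.0 kcal/mol on the way from the gas phase into a conductor-like polarizable continuum model of acetonitrile, at B3LYP-D3(BJ)/def2-SVP, in electronic energy. Then, the barrier, counted from the separated molecules, rises by 3.1 kcal/mol on the way from the gas phase into the SMD (solvation model based on density) continuum model of acetonitrile, at B3LYP-D3(BJ)/def2-SVP, in electronic energy.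

One question remains: where does the step lead? The step shows a reaction energy of -6.5 kcal/mol at B3LYP-D3(BJ)/def2-SVP in the gas phase, in electronic energy, between the minima at the two ends of the path. It has a reaction energy of -13.0 kcal/mol at ωB97M-V/def2-TZVP//B3LYP-D3(BJ)/def2-SVP in the gas phase, in electronic energy, between the minima at the two ends of the path.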